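`Cl[CH2:2]/[CH:6]=[CH:5]\[CH:4]=[CH2:7]>>Cl/[CH:2]=[CH:6]/[CH:5]=[CH:4]\[CH3:7]`

`c1ccc([CH2:2]/[CH:6]=[CH:5]\[CH:4]=[CH2:7])cc1>>c1ccc(/[CH:2]=[CH:6]/[CH:5]=[CH:4]\[CH3:7])cc1`

Each of the two reactions drawn here, read from left to right, is a [1,5]-sigmatropic hydrogen shift.

The single change between the two structures stands on C2: the chloro member carries a chlorine atom there, the phenyl member a phenyl group. Everything else in the drawings is common to both. Each reactant is an open chain of five carbon atoms, read C2, C6, C5, C4, C7. C2 is a saturated carbon that bears the varied group and two hydrogens, one of them H2. C6 and C5 are joined by a double bond, C4 and C7 by another, and C7 is a methylene end. H2 is the atom that migrates, from one end of the chain to the other. H2-C2 breaks and H2-C7 forms. Along the chain, C2-C6 rises to a double bond and C5-C4 rises to a double bond, while C6-C5 drops to a single bond and C4-C7 drops to a single bond. The varied group sits directly on a reacting atom, C2, the carbon that gives up H2. Each product is again a diene of five chain carbons: C2 is now a doubly bonded carbon bearing the chlorine atom or the phenyl group and one hydrogen, and C7 closes the chain as a methyl carbon.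

The level B3LYP-D3(BJ)/def2-SVP and the gas phase apply to every barrier here; a gap is called only where it is larger than 1.0 kcal/mol; the two barriers have the same kind of zero: the reactant at its lowest located minimum; each structure is optimised at B3LYP-D3(BJ)/def2-SVP, and the harmonic frequencies are computed on it at the same level; 298.15 K and 1 atm, ideal gas, are the conditions of the free energies.

In electronic energy one finds a barrier of 33.1 kcal/mol for the chloro member and of 31.1 kcal/mol for the phenyl member, a gap of 2.0 kcal/mol with the phenyl member as the lower.

The chloro member's barrier stands at 31.5 kcal/mol and the phenyl member's at 29.9 kcal/mol in free energy; the gap is 1.6 kcal/mol, and the lower barrier is the phenyl member's.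

The change from electronic energy to free energy moves the chloro member's barrier by -1.6 kcal/mol and the phenyl member's by -1.2 kcal/mol; the gap, the phenyl member's barrier less the chloro member's, goes from -2.0 kcal/mol to -1.6 kcal/mol: a move of 0.4 kcal/mol.

With 155 pairs of 114 reactions of this class counted, 1.7 kcal/mol is the median size of a barrier's move and 0.3 kcal/mol that of a gap's; eight of ten gaps move by 0.7 kcal/mol or less; 61 of the pairs have a gap that is called in electronic energy: in free energy the order is kept in 56 of these, turned round in none and too close to call in 5; this pair is one of those counted.

For a further pair of this class, the gap in electronic energy carries over to free energy as it is, within 0.7 kcal/mol in eight cases of ten; the barriers themselves move at least twice as far: 1.7 kcal/mol in the median against 0.3 kcal/mol; how true the harmonic treatment is lies outside these numbers.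

Worked on this pair: a move of 0.4 kcal/mol, within the allowance of 0.7 kcal/mol; the phenyl member has the lower barrier in electronic energy and in free energy alike: the order holds.

How often such an estimate holds was counted on some computed cases of the class; for further cases it may hold less often.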